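`C[CH:7](C)[N@@H+:9](C#N)[O-:8]`

On the nitrogen N9 of the reactant sit an isopropyl group, a cyano group, a hydrogen and the oxygen O8, as the reaction shows: `C[CH:7](C)[N@@H+:9](C#N)[O-:8]>>C[CH:7](C)[O:8][NH:9]C#N`. This step is classed by the bonds that change in it: a carbon-oxygen bond forms and a carbon-nitrogen bond breaks; the other members are steps that start from one molecule, taken from a public data set and computed anew, that share this pattern. In the steps of one class the same bonds change and the same ones share an atom; the members have at most 10 non-hydrogen atoms. The reactant is a single molecule, neutral overall, that carries formal charges on two neighbouring atoms: the positive charge stands on N9 and the negative charge on O8, whose only bonded partner is N9. The reacting carbon C7 is the central carbon of the isopropyl group; it bears two methyl groups and one hydrogen, and its remaining bond runs to N9. The cyano group is attached to N9 through its carbon, whose triple bond runs to a terminal nitrogen. C7 is the atom common to both bonds that change: C7-N9 breaks and C7-O8 forms, which carries the isopropyl group from the nitrogen to the neighbouring oxygen. The new bond in the product `C[CH:7](C)[O:8][NH:9]C#N` is C7-O8: O8 now bears C7 and N9, N9 now bears O8, its hydrogen and the cyano group, and neither atom has a formal charge. Electronic energies in the gas phase, barriers from the minimum at the reactant end of the path; both levels on geometries from B3LYP-D3(BJ)/def2-SVP. At B3LYP/def2-SVP this step's barrier is 43.3 kcal/mol, at B3LYP-D3(BJ)/def2-SVP 43.9 kcal/mol: a move by +0.6 kcal/mol. Eight of ten of the 145 steps of its class computed alike show a move between +0.2 kcal/mol and +1.2 kcal/mol, with a median of +0.8 kcal/mol: this step lies inside that span. What carries over to a next step computed alike is the barrier at B3LYP/def2-SVP plus the class's median, with an allowance of 0.6 kcal/mol, as an estimate of the barrier at B3LYP-D3(BJ)/def2-SVP: in the class itself that held for eight of ten or more of the steps. If nothing is added, this step's barrier at B3LYP/def2-SVP is 0.6 kcal/mol off the one at B3LYP-D3(BJ)/def2-SVP; once the median is added the distance is 0.2 kcal/mol (the sum: 44.1 kcal/mol): within the allowance. This step is itself among the 145 steps counted.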